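Look at the reactant before anything else: `C[C:8]1=[C:9](N)[N:2]=[CH:5]C1`. You see a five-membered ring. C8 carries a methyl group and is doubly bonded to C9, which carries an amino group. C9 is singly bonded to N2, and N2 is doubly bonded to C5, a carbon with one hydrogen. A methylene carbon links C5 and C8. The product is `C[C:8]12C[CH:5]1[N:2]=[C:9]2N`.

What has to happen? C8-C5 forms across the ring. C9-C8 drops to a single bond, C9-N2 rises to a double bond, and C5-N2 drops to a single bond. In the drawn product C8, the methylene carbon and C5 make a three-membered ring. It shares an edge with a four-membered ring that holds the nitrogen.

What would you say with only these drawings in front of you? The forecaster reasoned that the two ends of a conjugated four-atom unit join and that no fragment departs. It therefore expected a single motion through one transition state. The forecaster thought that a comfortable ring and its conjugation would be traded for two small rings, so that the step should run steeply uphill. The forecaster concluded that the transition state should lie close to the product. The forecaster judged that the methyl and amino groups would do nothing for the bicycle (a mistake for the amino group, which is conjugated with the C9-N2 double bond as part of an amidine), and it expected the barrier to be very high.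

Now to the calculation, and two conventions come with it. For the energies, the level is B3LYP-D3(BJ)/def2-SVP in the gas phase and the energies are given in electronic energy, unless something else is named; a barrier is counted from the minimum at the reactant end of the path. For the bonds, bond orders are Wiberg bond orders in the IAO basis.

Where is the top of the path? Locating it among the bond changes, the transition state lies at 8% of the stretch of the path in which the bonds change. On that position, the blind forecast that the transition state would be late does not hold: judged by how far the bond changes have come, the transition state is early.

How high is it? The saddle point stands for a barrier of 66.1 kcal/mol in electronic energy above the minimum at the reactant end of the path at B3LYP-D3(BJ)/def2-SVP in the gas phase. A single-point energy on the same geometry gives a barrier of 65.4 kcal/mol in electronic energy above the minimum at the reactant end of the path at ωB97M-V/def2-TZVP//B3LYP-D3(BJ)/def2-SVP in the gas phase. Regarding the height, the blind forecast of 62.0 kcal/mol for the barrier in electronic energy above the minimum at the reactant end of the path at B3LYP-D3(BJ)/def2-SVP in the gas phase lies 4.1 kcal/mol under the calculated value.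

Now walk on toward the product and keep your eye on the contact across the ring. In the middle of the walk, at 50% of the stretch of the path in which the bonds change the electronic energy at B3LYP-D3(BJ)/def2-SVP in the gas phase is 55.0 kcal/mol above the minimum at the reactant end of the path, with C8-C5 at 1.71 Å (bond order 0.75). What is there to look at next? The same two carbons, close to the product end. There, at 98% of that stretch the energy is 45.2 kcal/mol, with C8-C5 at 1.56 Å (bond order 0.88).

And how many stages does the walk have? The blind forecast that the path would run in one stage holds: the path runs in one stage.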